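Let us put the reaction on the board and look at what sits on the reacting atoms: `CC[N:5]=[N+:7]=[N-:8].FC(F)(F)Oc1ccc([C:3]#[N:6])cc1>>CC[n:5]1[n:7][n:8][n:6][c:3]1-c1ccc(OC(F)(F)F)cc1`. On the left, N5 carries an ethyl group and stands at one end of the azide chain N5, N7, N8. In the other molecule, C3 is the carbon of the cyano group; it is bonded to a benzene ring, and a trifluoromethoxy group stands para to it on that ring. N6 is the cyano nitrogen, with no substituent of its own. Joining N5 to C3 and N8 to N6 closes a ring, so two new bonds form, N5-C3 and N8-N6.

As drawn, from left to right, this step is a 1,3-dipolar cycloaddition of an organic azide to a cyano group.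

Our geometries come from one level: the saddle point and the minima on both sides are optimised at B3LYP-D3(BJ)/def2-SVP, and every other level is a single point on those geometries. At the saddle point the reacting atoms form a ring of five atoms. Two questions lie open for us. How high is the barrier at the level that produced these structures? And what do the other levels give on those same structures?

The setting, unless another is named: electronic energy, B3LYP-D3(BJ)/def2-SVP, the gas phase, with a barrier measured from the separated molecules. At the geometry's own level, the calculation gives a barrier of 19.8 kcal/mol in electronic energy above the separated molecules at B3LYP-D3(BJ)/def2-SVP in the gas phase. For the step as a whole we have a reaction energy of -33.0 kcal/mol in electronic energy between the separate, relaxed molecules of the two sides at B3LYP-D3(BJ)/def2-SVP in the gas phase.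

Now we keep the functional and swap the basis set. This single point carries a barrier of 19.0 kcal/mol in electronic energy above the separated molecules at B3LYP-D3(BJ)/6-31G(d)//B3LYP-D3(BJ)/def2-SVP in the gas phase. Its value for the step as a whole is a reaction energy of -33.5 kcal/mol in electronic energy between the separate, relaxed molecules of the two sides at B3LYP-D3(BJ)/6-31G(d)//B3LYP-D3(BJ)/def2-SVP in the gas phase. With B3LYP-D3(BJ)/def2-SVP as the reference, B3LYP-D3(BJ)/6-31G(d)//B3LYP-D3(BJ)/def2-SVP moves the barrier, counted from the separated molecules, by no more than 0.8 kcal/mol, in electronic energy in the gas phase: the two values count as about the same.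

Then a second functional enters, on two basis sets. We begin with the triple-split one, where the saddle point stands at a barrier of 24.7 kcal/mol in electronic energy above the separated molecules at M06-2X/6-311+G(d,p)//B3LYP-D3(BJ)/def2-SVP in the gas phase. The step as a whole comes to a reaction energy of -32.9 kcal/mol in electronic energy between the separate, relaxed molecules of the two sides at M06-2X/6-311+G(d,p)//B3LYP-D3(BJ)/def2-SVP in the gas phase. With B3LYP-D3(BJ)/def2-SVP as the reference, M06-2X/6-311+G(d,p)//B3LYP-D3(BJ)/def2-SVP gives a barrier, counted from the separated molecules, that is 4.9 kcal/mol higher, in electronic energy in the gas phase.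

The remaining basis set brings a barrier of 23.1 kcal/mol in electronic energy above the separated molecules at M06-2X/6-31G(d)//B3LYP-D3(BJ)/def2-SVP in the gas phase. For the step as a whole we write down a reaction energy of -37.9 kcal/mol in electronic energy between the separate, relaxed molecules of the two sides at M06-2X/6-31G(d)//B3LYP-D3(BJ)/def2-SVP in the gas phase. With B3LYP-D3(BJ)/def2-SVP as the reference, M06-2X/6-31G(d)//B3LYP-D3(BJ)/def2-SVP gives a barrier, counted from the separated molecules, that is 3.3 kcal/mol higher, in electronic energy in the gas phase.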